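`CC(C)/[CH:4]=[S+:5]/[O-:7].C[C:6](C)=[CH:9]CC#N`

What happens when this sulfine meets this alkene, and how high is the barrier?

Two bonds have to be made, C4-C9 and O7-C6, and the step as drawn is `CC(C)/[CH:4]=[S+:5]/[O-:7].C[C:6](C)=[CH:9]CC#N>>CC(C)[C@H:4]1[S:5][O:7][C:6](C)(C)[C@H:9]1CC#N`. Nothing is drawn as broken outright. Among the bonds drawn double, C4-S5 drops to a single bond, and C9-C6 drops to a single bond as well. As drawn, from left to right, this step is a 1,3-dipolar cycloaddition of a sulfine (a thiocarbonyl oxide) to an alkene.

Let us read the drawing patiently, atom by atom. In the left-hand molecule, C4 carries one hydrogen and an isopropyl group and is double-bonded to S5. S5 carries a formal positive charge and is joined to O7, which carries a formal negative charge. The three atoms C4, S5 and O7 therefore make a chain, and its two ends are C4 and O7. In the other molecule, C6 carries two methyl groups and is double-bonded to C9. C9 carries one hydrogen and the cyanomethyl group.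

Each end of the chain finds one carbon of the alkene: C4 joins C9, and O7 joins C6. Now count round the drawn product: C4, S5, O7, C6, C9, and back to C4. That is a five-membered ring, with sulfur and oxygen side by side in it. The isopropyl group stays on C4, the two methyl groups stay on C6, and the cyanomethyl group stays on C9. C4 and C9 are drawn as stereocentres. The formal charges on S5 and O7 are gone from the drawing, and S5-O7 is drawn as a single line on both sides.

Now to the calculation. What follows is electronic energy at B3LYP-D3(BJ)/def2-SVP in the gas phase wherever nothing else is named, with each barrier counted from the complex of the two partners. The charges are IAO charges and the bond orders are of Wiberg's kind, in the IAO basis. Along the path the bonds change in one stage.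

What are the distances C4-C9 and O7-C6 partway up to the saddle point? At 25% of the stretch of the path in which the bonds change the electronic energy at B3LYP-D3(BJ)/def2-SVP in the gas phase is 16.1 kcal/mol above the complex of the two partners, with C4-C9 at 2.48 Å (bond order 0.15), O7-C6 at 2.47 Å (0.10).

Where does the transition state lie? The transition state comes at 45% of the stretch of the path in which the bonds change. Judged by how far the bond changes have come, the transition state is early.

How high is it? The climb comes out as a barrier of 19.0 kcal/mol in electronic energy above the complex of the two partners at B3LYP-D3(BJ)/def2-SVP in the gas phase. Right beside it stands a barrier of 25.4 kcal/mol in electronic energy above the complex of the two partners at ωB97M-V/def2-TZVP//B3LYP-D3(BJ)/def2-SVP in the gas phase.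

Now look again at C4-C9 and O7-C6: at 99% of the stretch of the path in which the bonds change the electronic energy at B3LYP-D3(BJ)/def2-SVP in the gas phase is 20.2 kcal/mol below the complex of the two partners, with C4-C9 at 1.64 Å (bond order 0.96), O7-C6 at 1.59 Å (0.84). The point at 99% of that stretch is not the path's end: its energy stands 9.3 kcal/mol above the minimum at the product end of the path. The calculation gives a reaction energy of -29.5 kcal/mol in electronic energy between the minima at the two ends of the path at B3LYP-D3(BJ)/def2-SVP in the gas phase.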